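`CC[C@@:4]1(c2ccccc2Cl)[CH2:1][C:5](=O)[O:8]1>>CC[C:4](c1ccccc1Cl)=[O:8].O=[C:5]=[CH2:1]`

`CC[C@@:4]1(c2ccccc2OC)[CH2:1][C:5](=O)[O:8]1>>CC[C:4](c1ccccc1OC)=[O:8].O=[C:5]=[CH2:1]`

The pair shown is made of two reactions of a single class: each time, from left to right as drawn, a [2+2] cycloreversion of a beta-lactone to a ketene and a carbonyl compound.

The 2-chlorophenyl member and the 2-methoxyphenyl member share one skeleton and one set of bond changes. Each starts from a single molecule on the left-hand side, with a four-membered ring of three carbons and one oxygen. In ring order its atoms are C4, C1, C5 and O8, and O8 closes back onto C4. C1 is a methylene carbon, C5 carries a carbonyl oxygen outside the ring, and C4 carries an ethyl group and a substituted phenyl ring.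

The right-hand side holds two separate molecules: a ketone built around C4 and O8, which keeps the ethyl group and the phenyl ring, and ketene, built from C1 and C5. Two bonds of the ring are gone: C1-C4 breaks and O8-C5 breaks. The right-hand side has two double bonds that the left-hand side lacks: C4-O8 rises to a double bond, and C1-C5 rises to a double bond.

The one group that is changed is the substituent on the phenyl ring: a chlorine atom in the 2-chlorophenyl member, a methoxy group in the 2-methoxyphenyl member. On each side the phenyl ring is bonded to C4, and the changed group stands on the ring carbon next to the one bonded to C4. It therefore sits further off, neither on C4 nor next to it.

The level B3LYP-D3(BJ)/def2-SVP and the gas phase are common to the four reaction energies; lower means more negative or less positive, and a lower member is named only where the two differ by more than 1.0 kcal/mol; structures are not part of the comparison: reactants and products are those of B3LYP-D3(BJ)/def2-SVP, and so are the harmonic frequencies; right-hand side less left-hand side, taken between the separate, relaxed molecules of the two sides: that is either member's reaction energy; free energy is meant at 298.15 K, with each molecule as an ideal gas at 1 atm; both reactions split one molecule into two; the entropy gained with the new free motion enters only the free energy, with a minus sign.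

In electronic energy, 30.9 kcal/mol is computed as the reaction energy of the 2-chlorophenyl member, 28.5 kcal/mol as that of the 2-methoxyphenyl member; the difference comes to 2.4 kcal/mol, and the lower value belongs to the 2-methoxyphenyl member.

For the reaction energy in free energy the calculation returns 12.6 kcal/mol for the 2-chlorophenyl member and 10.9 kcal/mol for the 2-methoxyphenyl member; the two differ by 1.7 kcal/mol, with the 2-methoxyphenyl member the lower.

The 2-methoxyphenyl member's reaction energy less the 2-chlorophenyl member's equals the energy of an exchange on paper, in which the 2-methoxyphenyl member's reaction runs forwards and the 2-chlorophenyl member's backwards.

The step from electronic energy to free energy changes the reaction energy of the 2-chlorophenyl member by -18.3 kcal/mol and that of the 2-methoxyphenyl member by -17.6 kcal/mol: the difference goes from -2.4 kcal/mol to -1.7 kcal/mol, a change of 0.7 kcal/mol.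

From 138 reactions of this class 170 pairs were formed and counted: a pair's difference changes by a median of 0.6 kcal/mol, against 17.6 kcal/mol for a reaction energy alone, both as sizes; in eight pairs out of ten the change is 1.1 kcal/mol or less; a lower member is named in electronic energy in 136 pairs; in free energy that member stays lower in 124, gives way in none, and the call is too close in 12; this pair was itself counted for the class.

On a further pair from this class, take the difference as it stands in electronic energy and use that value in free energy: eight pairs out of ten stay within 1.1 kcal/mol; the ranking is kept in 124 of 136 ranked pairs; single reaction energies are shifted at least twice as much, 17.6 kcal/mol against 0.6 kcal/mol in the median; whether the harmonic treatment is right in itself, these counts do not say.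

The rule, applied to this pair, misses by 0.7 kcal/mol, within the 1.1 kcal/mol allowed; the 2-methoxyphenyl member stays the lower member, in electronic energy and in free energy.

How often such an estimate holds was counted on some computed cases of the class; for further cases it may hold less often.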